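`COC(=O)c1ccc([C@@H:9]2[CH2:2][C:3](C(F)(F)F)=[N:4]2)cc1`

Notes to self, start with the drawing. The four-membered ring holds C9, C2, C3 and N4. C9 carries a hydrogen and a benzene ring, and that benzene ring has the ester group on its opposite side. C3 carries the trifluoromethyl group and is doubly bonded to N4. C2 is a plain methylene sitting between C9 and C3, and N4 closes the ring back to C9. So one ring carbon bears the aryl group, the neighbouring methylene leads to the carbon with the trifluoromethyl group, and the bond between C9 and C2 joins those two sites.

The step as drawn: `COC(=O)c1ccc([C@@H:9]2[CH2:2][C:3](C(F)(F)F)=[N:4]2)cc1>>COC(=O)c1ccc(/[CH:9]=[N:4]/[C:3](C(F)(F)F)=[CH2:2])cc1`.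

The step drawn here, read from left to right, is a four-electron ring opening of a 1-azetine.

Compare the two sides atom by atom. C2-C9 breaks, and the ring is gone. C2-C3 rises to a double bond. N4-C9 rises to a double bond. C3-N4 drops to a single bond. The chain in the product runs from the aryl carbon through nitrogen to the carbon with the trifluoromethyl group, and it ends in a methylene.

First question: how stretched is the breaking bond at the saddle point? The optimised structures have a C2-C9 distance of 1.57 Å at the reactant end of the path and a C2-C9 distance of 2.09 Å at the transition state.

Next, the electronic side of the same picture. Charges are IAO charges and bond orders are Wiberg bond orders in the IAO basis, at B3LYP-D3(BJ)/def2-SVP. How far has each bond moved by the saddle point? The breaking bond appears as C2-C9 with a bond order of 0.56 at the transition state, and alongside it come C2-C3 with a bond order of 1.28, N4-C9 with a bond order of 1.25 and C3-N4 with a bond order of 1.60. In terms of progress, C2-C9 stands at 44% of its change in bond order.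

Which end of the breaking bond takes up charge, the methylene or the aryl-bearing carbon? The methylene end has a charge of -0.29 e on C2 at the reactant end of the path, then a charge of -0.34 e on C2 at the transition state. The aryl-bearing end has a charge of 0.02 e on C9 at the reactant end of the path, then a charge of 0.04 e on C9 at the transition state.

Where does the saddle point lie between the two ends, and does the bond reorganisation come in pieces? The saddle point is central, and along the path the bonds change in one stage.

Now the energies. Energies are given in free energy (harmonic, 1 atm) at PBE0-D3(BJ)/def2-SVP//B3LYP-D3(BJ)/def2-SVP in the gas phase, unless something else is named, and a barrier is counted from the minimum at the reactant end of the path. How high is the climb, and how much does it depend on the functional? The barrier in free energy (harmonic, 1 atm) above the minimum at the reactant end of the path in the gas phase, always with the saddle point and the minima on both sides as optimised at B3LYP-D3(BJ)/def2-SVP, comes to 24.5 kcal/mol at B3LYP-D3(BJ)/def2-SVP, 28.0 kcal/mol at M06-2X/6-311+G(d,p), 29.8 kcal/mol at ωB97X-D/6-311+G(d,p), 30.5 kcal/mol at ωB97X-D/def2-SVP and 27.7 kcal/mol at PBE0-D3(BJ)/def2-SVP.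

What does a continuum solvent do to it? Going from the gas phase to the SMD (solvation model based on density) continuum model of acetonitrile at B3LYP-D3(BJ)/def2-SVP, in electronic energy, raises the barrier, counted from the reactant at its lowest located minimum, by 1.2 kcal/mol.

Last question: where does the step end? The open chain lies at a reaction energy of -8.8 kcal/mol in free energy (harmonic, 1 atm) between the minima at the two ends of the path at PBE0-D3(BJ)/def2-SVP//B3LYP-D3(BJ)/def2-SVP in the gas phase.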